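Take `COC(=O)[c:10]1[n:9][n:8][cH:3][n:6][n:5]1.CO[C:7]#[C:4]C>>COC(=O)[C@:10]12[N:9]=[N:8][C@H:3]([N:6]=[N:5]1)[C:7](OC)=[C:4]2C` and read the groups at the reacting atoms straight off the drawing: a methyl ester group on C10, bonded through its carbonyl carbon, a hydrogen on C3, a methoxy group on C7, bonded through its oxygen, and a methyl group on C4. The step drawn here, read from left to right, is a Diels-Alder reaction of an azine with an alkyne.

What are the two molecules on the left? One is a six-membered ring of four nitrogens and two carbons, with the nitrogens in two adjacent pairs and a carbon between the pairs on either side. In that ring, C10 and C3 stand opposite each other; C10 has N5 and N9 as neighbours, and C3 has N6 and N8. The other molecule is the alkyne, with C7 and C4 as its triple-bonded carbons.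

And the right side? It holds one molecule, a bicycle with C10 and C3 as its bridgeheads, linked by three bridges of two atoms each: N9 and N8, N5 and N6, C4 and C7.

Which bonds are new? There are two: C10-C4 forms on one side of the ring, and C3-C7 forms on the other. Which bonds are gone? Nothing is severed: each pair of atoms bonded on the left is still bonded on the right. What differs is the drawn order of those bonds. C10-N5, C10-N9, N6-C3 and N8-C3 are single bonds in the product. N5-N6 and N9-N8 are double bonds there, and C4-C7, triple on the left, is a double bond on the right.

Reaction energies are differences between the separate, relaxed molecules of the two sides; both levels are run on one set of geometries, from B3LYP-D3(BJ)/def2-SVP; all energies are electronic energies in the gas phase. From B3LYP-D3(BJ)/def2-SVP to B3LYP-D3(BJ)/def2-TZVP this step's reaction energy goes from -46.5 kcal/mol to -41.7 kcal/mol; that is a shift of +4.8 kcal/mol. Within the class, over 182 counted steps, the shift has a median of +5.2 kcal/mol, eight of ten from +4.1 kcal/mol to +6.1 kcal/mol; this step, one of those counted, lies inside that span. For a further step of this class, its reaction energy at B3LYP-D3(BJ)/def2-SVP plus 5.2 kcal/mol stands for the one at B3LYP-D3(BJ)/def2-TZVP, with a margin of 1.1 kcal/mol, as far as that span reaches from the median; what the margin covers is the shift's spread among the counted steps, not the error of either level. Applied to this step, the rule turns -46.5 kcal/mol into -41.3 kcal/mol (plus 5.2 kcal/mol); the value computed at B3LYP-D3(BJ)/def2-TZVP is -41.7 kcal/mol; the difference, 0.4 kcal/mol, is inside the margin; without the median shift the two values lie 4.8 kcal/mol apart.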